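`O=S(=O)(c1ccccc1)[CH:5]=[N+:9]=[N-:7].C[C:2]#[CH:6]>>C[C:2]1=[CH:6][C@@H:5](S(=O)(=O)c2ccccc2)[N:9]=[N:7]1`

`O=S(=O)(c1ccccc1)[CH:5]=[N+:9]=[N-:7].CS[C:2]#[CH:6]>>CS[C:2]1=[CH:6][C@@H:5](S(=O)(=O)c2ccccc2)[N:9]=[N:7]1`

The pair shown is made of two reactions of a single class: from left to right as drawn, a 1,3-dipolar cycloaddition of a diazo compound to an alkyne each time.

Same in both reactions: the left-hand side holds two separate molecules, and one of them is the identical diazo compound. Its C5 carries a hydrogen and a phenylsulfonyl group, and C5 is bonded to N9, which is bonded to N7. As drawn, N9 has a formal plus charge and N7 a formal minus charge. The other molecule is an alkyne with C2 triply bonded to C6, and C6 carries a hydrogen. The right-hand side is one neutral molecule with a ring of five atoms: C2, C6, C5, N9 and N7.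

The right-hand side has two bonds that the left-hand side lacks: C5-C6 and N7-C2. These two bonds join the two molecules and close the ring. No bond breaks. C5-N9 drops to a single bond. C6-C2 is triple on the left-hand side and double on the right-hand side. The formal charges on N9 and N7 are gone.

The one changed group sits on C2. The methyl member has a methyl group there, and the methylthio member has a methylthio group, attached to C2 through its sulfur. On the left-hand side, that group stands on the substituted alkyne carbon. On the right-hand side, it stands on the ring carbon bonded to N7 and C6. On each side, it is directly on an atom whose bonds change.

Only the medium changes; the reaction energies stay electronic and at B3LYP-D3(BJ)/def2-SVP; the four numbers rest on the structures optimised in the gas phase; right-hand side less left-hand side, taken between the separate, relaxed molecules of the two sides: that is either member's reaction energy; reaction energies are ranked with their signs, the more negative being the lower, and not ranked at 1.0 kcal/mol or less apart.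

The methyl member's reaction energy in the gas phase amounts to -57.2 kcal/mol, the methylthio member's to -59.1 kcal/mol, so that the methylthio member lies 1.9 kcal/mol lower.

In a conductor-like polarizable continuum model of acetonitrile the reaction energy of the methyl member is -56.9 kcal/mol and that of the methylthio member -59.2 kcal/mol: a difference of 2.3 kcal/mol, and the methylthio member lies lower.

The difference, the methylthio member's reaction energy less the methyl member's, is what a formal exchange would cost or give: the methylthio member's reaction forwards together with the methyl member's backwards.

The step from the gas phase to the conductor-like model of acetonitrile changes the reaction energy of the methyl member by +0.3 kcal/mol and that of the methylthio member by -0.1 kcal/mol; that takes the difference from -1.9 kcal/mol to -2.3 kcal/mol: a change of 0.4 kcal/mol.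

The count for this class covers 329 pairs built from 315 reactions: the median sizes are 1.0 kcal/mol for the shift of a reaction energy and 0.6 kcal/mol for the change of a difference; in eight pairs out of ten the change stays at 1.6 kcal/mol or less; 261 pairs can be ranked in the gas phase, and in the conductor-like model of acetonitrile the ranking is unchanged in 227, reversed in none and lost, as too close, in 34; that count includes this pair.

If the pair is a new one of this class, carry the difference in the gas phase over unchanged; eight times out of ten the difference in the conductor-like model of acetonitrile lies within 1.6 kcal/mol of that; the ranking is kept in 227 of 261 ranked pairs; single reaction energies are shifted more, but less than twice as much: 1.0 kcal/mol against 0.6 kcal/mol in the median; the counts compare one setting with the other and give no verdict on the continuum model.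

The rule, applied to this pair, misses by 0.4 kcal/mol, within the 1.6 kcal/mol allowed; the ranking is the same both times: the methylthio member lies lower in the gas phase and in the conductor-like model of acetonitrile.

How often such an estimate holds was counted on some computed cases of the class; for further cases it may hold less often.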